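`[Pd:5]([Br:2])([CH2:6][CH2:4]c1c(O)c(cc(c1)NC(Nc1ccccc1)=O)Br)<-[P:3](c1ccccc1-c1c(OC)cccc1OC)(C1CCCCC1)C1CCCCC1`

Our organic partner is a two-carbon chain held on Pd5 through C6, with C4 next along the chain, carrying H4 and an aryl ring that has a hydroxy group, a bromine and a phenyl urea arm. Here is the step on the board: `[Pd:5]([Br:2])([CH2:6][CH2:4]c1c(O)c(cc(c1)NC(Nc1ccccc1)=O)Br)<-[P:3](c1ccccc1-c1c(OC)cccc1OC)(C1CCCCC1)C1CCCCC1>>[PdH:5]<-1(<-[P:3](C2CCCCC2)(c2ccccc2-c2c(cccc2OC)OC)C2CCCCC2)(<-[CH:4](c2c(O)c(Br)cc(c2)NC(=O)Nc2ccccc2)=[CH2:6]1)[Br:2]`. What happens here is the loss of a beta hydrogen from a palladium alkyl to the metal. In the starting complex Pd5 carries a dimethoxybiphenylyl dicyclohexylphosphine and bromide. The drawing leaves it out, but at the start H4 and C4 are already held by Pd5, an agostic contact. As drawn, Pd5-H4 forms, and C4-H4 breaks; C4 joins Pd5 as part of the bound alkene. On Pd5, C6 lies opposite P3 at the start and the former H4 opposite Br2 at the end; rearranged forms were left out. The neural network potential OrbMol v2 gave geometries and energies.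

A blind forecaster took this on with a note on the starting form, the drawing and the kind of step, and no number, and judged that the start already lay well along the path, with little left to do beyond stretching C4-H4 and rotating the two-carbon unit into an alkene hold, which made the barrier look small. It reasoned that the bulk of the phosphine kept the metal low-coordinate and left the contact site open, and that C6 opposite P3 set two strong donors against each other, a tension that the weaker alkene donor partly eased. H4 ending opposite bromide seemed comfortable, bromide being a weak opposing ligand. C4, benzylic and carrying an electron-rich hydroxy aryl ring, looked able to tolerate a hydride-like departure of H4, and the conjugated alkene helped too, though its substituted carbon and bulk held it somewhat less well on the metal. Even so, the forecaster judged that breaking the carbon-hydrogen bond cost more than the new palladium-hydride bond and the alkene hold repaid, making the step mildly uphill. It placed the barrier only a little above that end point, which made the saddle point late, with Pd5-H4 almost a full hydride bond and C4-H4 largely broken.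

Now we write down what the calculation found, beginning with the hydrogen in flight between C4 and Pd5. C4-H4 is 1.21 Å in the starting form and 1.63 Å at the top of the barrier, and Pd5-H4 moves from 1.56 Å at the top of the barrier to 1.52 Å in the final form. On C4-H4 at the transition state the forecaster named 1.50 Å, which is 0.13 Å too short. The guess of 1.60 Å for Pd5-H4 at the saddle ended up 0.04 Å too long. Pd5-C4 is 2.29 Å in the starting form and 2.26 Å at the top of the barrier. Next we follow the atoms around that moving pair. Pd5-C6 measures 2.13 Å at the top of the barrier, against 2.02 Å in the starting form and 2.30 Å in the final form. In the starting form C6-C4 is 1.48 Å, at the top of the barrier 1.40 Å, in the final form 1.36 Å. Pd5-P3 moves from 2.39 Å through 2.33 Å at the top of the barrier to 2.27 Å, and Pd5-Br2 goes from 2.46 Å in the starting form to 2.51 Å at the top of the barrier and to 2.56 Å in the final form. The angle P3-Pd5-H4 is 89° at the top of the barrier and 77° in the final form.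

OrbMol v2 was fitted to ωB97M-V/def2-TZVPD, and a small network trained at that level on like steps corrected the electronic energies. With that in place, we turn to the energies. The zero is the starting form, in gas-phase electronic energy. We locate a saddle point 1.8 kcal/mol above the start. One starting conformer lies behind the barrier. On the barrier the forecaster said 6.0 kcal/mol, which is 4.2 kcal/mol too high. The second minimum sits 1.3 kcal/mol below the first. The guess for end minus start, 3.0 kcal/mol, was 4.3 kcal/mol too high. Two caveats go on the board beside these energies. In one direction, forward or back, the barrier lies near the method's error. Zero-point energy is not part of the electronic energies, while a hydrogen moves in this step. Just this one step of the cycle was computed.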